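Start with what you can read off the page. Take `COC(=O)[C:2](OC(C)=O)=[CH2:6]`. Its double bond joins C2 and C6. What sits on C2? Two groups: an ester group, joined through its carbon, and an acetoxy group, joined through oxygen. And on C6? Two hydrogens, a bare methylene end. Now look at the other molecule, `[CH2:5]=[N+:8]=[N-:9]`. Its three heavy atoms stand in a row: the carbon C5 at one end, the nitrogen N8 in the middle and the nitrogen N9 at the other end, with a positive formal charge drawn on N8 and a negative one on N9.

Where can these two meet? Each end of the three-atom chain has to find one end of the double bond, and a ring of five atoms closes. You can pair them in two ways. On the substituted carbon at nitrogen path, the new bonds are C5-C6 and N9-C2: `[CH2:5]=[N+:8]=[N-:9].COC(=O)[C:2](OC(C)=O)=[CH2:6]>>COC(=O)[C@:2]1(OC(C)=O)[N:9]=[N:8][CH2:5][CH2:6]1`. On the substituted carbon at carbon path, the new bonds are C5-C2 and N9-C6: `[CH2:5]=[N+:8]=[N-:9].COC(=O)[C:2](OC(C)=O)=[CH2:6]>>COC(=O)[C@@:2]1(OC(C)=O)[CH2:5][N:8]=[N:9][CH2:6]1`. In both, C2-C6 drops to a single bond, and so does C5-N8. The difference lies in which end goes where.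

What should you expect from the structures alone? A forecaster looked at them blind. The forecaster reasoned that C5 would be the nucleophilic end of the chain. It argued that the ester group would leave C6 as the electrophilic carbon of the double bond, and that the acetoxy group would push density onto C2 through oxygen; that last claim is probably mistaken, since such an oxygen pushes density onto the far carbon, C6. The forecaster thought that pairing C5 with C6 would be the favourable match. It also reasoned that the slim nitrogen end should suit C2, with its two oxygen-bearing groups, better than the carbon end would. The forecaster expected that the substituted carbon at nitrogen path would have the lower barrier by a clear margin.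

Barriers are counted from the separated molecules; unless something else is named they are given in electronic energy, in the gas phase, at ωB97M-V/def2-TZVP//B3LYP-D3(BJ)/def2-SVP. On the two barriers, the blind forecast that the substituted carbon at nitrogen path would have the lower barrier holds: the barrier in electronic energy above the separated molecules at ωB97M-V/def2-TZVP//B3LYP-D3(BJ)/def2-SVP in the gas phase on the substituted carbon at nitrogen path, 9.4 kcal/mol, is lower than that on the substituted carbon at carbon path, 14.0 kcal/mol. The blind forecast of 3.0 kcal/mol for the gap by which the substituted carbon at nitrogen path would lie below the other, both barriers taken in electronic energy above the separated molecules at ωB97M-V/def2-TZVP//B3LYP-D3(BJ)/def2-SVP in the gas phase, came out 1.6 kcal/mol too small, which counts as a hit.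

Now walk up to the saddle points. What do they share? In each, the reacting atoms form a ring of five atoms, and the carbonyl group of the methyl ester is s-cis to the reacting C2-C6 double bond. The bond orders are of Wiberg's kind, in the IAO basis, at B3LYP-D3(BJ)/def2-SVP.

Take the substituted carbon at nitrogen path. Its optimised saddle point shows 2.11 Å for C5-C6 and 2.55 Å for N9-C2 at the transition state of the substituted carbon at nitrogen path. How far has each bond come? C5-C6 has made 41% of its change in bond order, and N9-C2 has made 19% of its change in bond order. Put in one line, at the transition state of the substituted carbon at nitrogen path, C5-C6 is further along than N9-C2.

Turn now to the substituted carbon at carbon path, where the computed structure has 2.24 Å for C5-C2 and 2.18 Å for N9-C6 at the transition state of the substituted carbon at carbon path. And the bond orders? C5-C2 has made 34% of its change in bond order, and N9-C6 has made 36% of its change in bond order. Here N9-C6 and C5-C2 are about equally far along at the transition state of the substituted carbon at carbon path. Looking at the pair, the transition state is early in both paths.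

Put the two saddle points side by side, and the substituted carbon at nitrogen path is favoured over the substituted carbon at carbon path, of the paths computed. In numbers, the barrier in electronic energy above the separated molecules at ωB97M-V/def2-TZVP//B3LYP-D3(BJ)/def2-SVP in the gas phase of the substituted carbon at carbon path lies 4.6 kcal/mol above that of the substituted carbon at nitrogen path.

And the products? Both are rings of five atoms, and the reaction energy in electronic energy between the separate, relaxed molecules of the two sides at ωB97M-V/def2-TZVP//B3LYP-D3(BJ)/def2-SVP in the gas phase on the substituted carbon at nitrogen path, -39.9 kcal/mol, and that on the substituted carbon at carbon path, -40.2 kcal/mol, are about the same.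

Finally, with the energies of the geometry optimisation itself, the barrier in electronic energy above the separated molecules at B3LYP-D3(BJ)/def2-SVP in the gas phase on the substituted carbon at nitrogen path, 5.0 kcal/mol, is lower than that on the substituted carbon at carbon path, 10.8 kcal/mol.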